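Four bonds have to be made or broken in `[CH3:7][OH:5].C/[N:3]=[CH:4]/CCC#N>>[CH2:7]=[O:5].C[NH:3][CH2:4]CCC#N`: H7-C7 breaks and H7-C4 forms as H7 passes from one carbon to another, and O5-H5 breaks and H5-N3 forms as H5 passes from oxygen to nitrogen. One partner is methanol, whose carbon C7 bears three hydrogens, H7 among them, and whose oxygen O5 bears H5. The other partner is an imine: N3 carries a methyl group and is doubly bonded to C4, and C4 carries one hydrogen and a chain of two methylene groups that ends in a cyano group. C7-O5 rises to a double bond in the product formaldehyde, where C7 keeps two hydrogens and O5 bears none. C4-N3 drops to a single bond in the other product, an amine in which N3 now bears the former H5 and C4 now bears the former H7 as a second hydrogen.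

This reaction's class has a card (the numbers of one class's reactions, counted together), which rests on 54 reactions of our own computing; each is, as drawn, an uncatalysed transfer of two hydrogens from an alcohol to an imine; without exception they pair an alkanol, a primary alcohol, or a secondary alcohol with a methyl group on the carbinol carbon, with an imine of formaldehyde, an N-methyl aldimine of another aldehyde or an imine of acetone; each holds 7 to 11 non-hydrogen atoms in all. At ωB97M-V/def2-TZVP//B3LYP-D3(BJ)/def2-SVP in the gas phase, all energies are electronic; a barrier counts from the separated molecules. The card's median barrier is 29.4 kcal/mol, and eight of ten of its barriers lie between 28.1 kcal/mol and 31.3 kcal/mol. As an estimate for a member left out, the median of the others has a mean absolute error of 1.0 kcal/mol; for 85% of the members it lies within two kcal/mol. The other members' median gives this reaction 29.4 kcal/mol. This reaction's own calculation finds a barrier of 30.8 kcal/mol. This barrier lies inside the span in which eight of ten of the card's barriers lie. Estimate and calculation lie 1.4 kcal/mol apart, the estimate too low; on the mean the card errs by 1.0 kcal/mol, so this miss is the larger. At the saddle point, H7-C4: between 1.51 Å and 1.54 Å in eight of ten of the card's reactions, 1.53 Å by the card's estimate, 1.55 Å in the calculation; H5-N3: between 1.10 Å and 1.16 Å in eight of ten of the card's reactions, 1.14 Å by the card's estimate, 1.12 Å in the calculation; H7-C7: between 1.26 Å and 1.29 Å in eight of ten of the card's reactions, 1.28 Å by the card's estimate, 1.28 Å in the calculation; O5-H5: between 1.32 Å and 1.47 Å in eight of ten of the card's reactions, 1.37 Å by the card's estimate, 1.40 Å in the calculation.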